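`[CH2:9]=[O+:3][O-:2].O=[N+]([O-])/[CH:4]=[CH:5]/C(F)(F)F`

Two bonds have to be made, C9-C5 and O2-C4. C9-O3 drops to a single bond, and C5-C4 drops to a single bond. The partner that brings C9, O3 and O2 is `[CH2:9]=[O+:3][O-:2]` in both reactions, and the nitro group stays on C4. The one thing changed is the group on C5, an atom that gains a bond. The trifluoromethyl member starts from `O=[N+]([O-])/[CH:4]=[CH:5]/C(F)(F)F`, the cyclopropyl member from `O=[N+]([O-])/C=C/C1CC1`.

Before any number, I want a few things straight. What does this swap do to the barrier? How long is C9-C5, the new bond at the changed carbon, in each transition state? Does O2-C4, at the neighbouring carbon, shift as well? What charge sits on C5?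

For the energies, barriers are counted from the separated molecules; unless something else is named they are given in electronic energy, in the gas phase, at ωB97M-V/def2-TZVP//B3LYP-D3(BJ)/def2-SVP. In the calculation, going from the cyclopropyl member to the trifluoromethyl member lowers the barrier in electronic energy above the separated molecules at ωB97M-V/def2-TZVP//B3LYP-D3(BJ)/def2-SVP in the gas phase by 5.3 kcal/mol, from -1.7 kcal/mol to -7.0 kcal/mol.

Now to the two transition states. For this part, the charges are IAO charges and the bond orders are of Wiberg's kind, in the IAO basis, at B3LYP-D3(BJ)/def2-SVP. The transition state is early in both members.

The group sits on C5. The bond to ask about next is C9-C5. In the optimised structures, C9-C5 at the transition state of the cyclopropyl member, 2.37 Å, is shorter than that bond at the transition state of the trifluoromethyl member, 2.60 Å. Then comes O2-C4, on the carbon that holds the nitro group, where O2-C4 at the transition state of the cyclopropyl member, 2.30 Å, is shorter than that bond at the transition state of the trifluoromethyl member, 2.34 Å. How evenly do the two new bonds come along? At the transition state of the trifluoromethyl member, C9-C5 and O2-C4 are about equally far along.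

Back on the changed carbon, the charge on C5 at the transition state of the trifluoromethyl member, -0.22 e, is more negative than that at the transition state of the cyclopropyl member, -0.14 e. At the other alkene carbon the structures have C4 with a charge of -0.02 e at the transition state of the trifluoromethyl member and C4 with a charge of -0.04 e at the transition state of the cyclopropyl member. At the partner's ends, the two members are about the same in the charge on C9 and the charge on O2, all at the transition state.

The step ends in the ring `O=[N+]([O-])[C@H]1OOC[C@@H]1C(F)(F)F` for the trifluoromethyl member and `O=[N+]([O-])[C@@H]1OOC[C@H]1C1CC1` for the cyclopropyl member. Where the step ends, the calculation finds that the reaction energy in electronic energy between the separate, relaxed molecules of the two sides at ωB97M-V/def2-TZVP//B3LYP-D3(BJ)/def2-SVP in the gas phase for the trifluoromethyl member, -75.5 kcal/mol, is lower than that for the cyclopropyl member, -69.9 kcal/mol.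

Which way does the barrier go with the C9-C5 distance at the transition state?

In this pair the lower barrier in electronic energy above the separated molecules at ωB97M-V/def2-TZVP//B3LYP-D3(BJ)/def2-SVP in the gas phase goes with the longer C9-C5 distance at the transition state.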